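`F[C:5]F.CC(=O)[C:6](C)=[CH2:4]`

Notes on the drawing: C5 bears two fluorines, C4 is a methylene end with two hydrogens, and C6 bears a methyl group and an acetyl group, with no hydrogen. The step as drawn: `F[C:5]F.CC(=O)[C:6](C)=[CH2:4]>>CC(=O)[C@:6]1(C)[C:5](F)(F)[CH2:4]1`. As drawn, from left to right, this step is an addition of a singlet carbene to an alkene (cyclopropanation). The left side has two molecules: difluorocarbene, `F[C:5]F`, where C5 has only its two bonds to fluorine, and the ketone `[CH2:4]=[C:6](C)C(C)=O`, whose carbon-carbon double bond is C4-C6. The acetyl carbonyl carbon is bonded directly to C6, right next to that double bond. The right side has one molecule, the ketone `CC(=O)[C@@:6]1(C)[CH2:4][C:5]1(F)F`, which contains a three-membered ring of carbons. New on the product side are C5-C4 and C5-C6: two bonds form, both from the one carbene carbon, one to each end of the double bond. C5 has four bonds in the product, the two to fluorine and these two new ones. Nothing breaks outright as drawn: C4-C6 drops to a single bond. C6 is a stereocentre in the product, and the drawing shows one configuration. Everything here is at B3LYP-D3(BJ)/def2-SVP in the gas phase, the geometries and harmonic frequencies too; a reaction energy here is the product side's energy less the reactant side's, taken between the separate, relaxed molecules of the two sides; the class is one in which two molecules become one; each species counts as an ideal gas at 1 atm, 298.15 K. The electronic reaction energy of this step, -53.8 kcal/mol, becomes -37.4 kcal/mol in free energy: the correction amounts to +16.4 kcal/mol. By itself the entropy term is +13.6 kcal/mol: of two molecules' translation and rotation only one molecule's is left in the product; beside the entropy term stands +2.8 kcal/mol of zero-point energy and thermal enthalpy. Over all 22,021 computed steps in which two molecules become one, whatever their class, none larger than 28 non-hydrogen atoms, the median of the corrections is +18.1 kcal/mol and four in five fall between +16.1 kcal/mol and +19.7 kcal/mol; where no class is known, add 18.1 kcal/mol to the electronic reaction energy and keep a margin of 2.0 kcal/mol. The margin is too narrow for some kinds of joining, though, whose correction is only about 15 kcal/mol. The 134 steps counted for this class have their median correction at +16.7 kcal/mol, and four in five of the corrections lie between +16.1 kcal/mol and +17.2 kcal/mol; the step told here stands inside that range. For a further step of the class: add 16.7 kcal/mol to its electronic reaction energy to obtain the one in free energy; margin 0.6 kcal/mol, that range's farthest reach from its median; neither margin says how accurate a reaction energy is at this level: each measures the spread of the correction. This step by the coarser rule: -35.7 kcal/mol, against -37.4 kcal/mol from the calculation, a gap of 1.7 kcal/mol, inside that rule's margin of 2.0 kcal/mol. With the class's median instead, -53.8 kcal/mol plus 16.7 kcal/mol makes -37.1 kcal/mol, 0.3 kcal/mol away from the computed -37.4 kcal/mol, inside the class's margin of 0.6 kcal/mol; on this step the class's rule is the closer of the two.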